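`CN1[CH2:5][C:3](c2ccccc2Cl)=[C:7](C)[CH2:6]1`

Notes to self: a five-membered ring giving up two of its hydrogens. Start with what sits where. C3 carries a phenyl ring with a chlorine ortho to the point of attachment, and C7, its partner in the ring double bond, carries a methyl group. On either side of that double bond stands a methylene carbon: C5 is bonded to C3, and C6 is bonded to C7. Both methylene carbons are also bonded to the ring nitrogen, which carries a methyl group of its own. The ring as drawn therefore has five atoms: the nitrogen, C5, C3, C7 and C6. H5 is one of the two hydrogens on C5, and H6 is one of the two on C6.

As drawn, the reaction runs `CN1[CH2:5][C:3](c2ccccc2Cl)=[C:7](C)[CH2:6]1>>Cn1[cH:5][c:3](-c2ccccc2Cl)[c:7](C)[cH:6]1.[H][H]`.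

Read across the arrow. On the left there is one ring double bond, C3-C7, with two saturated carbons beside it. On the right the same five ring atoms are still joined in the same order, C5 and C6 each keep one hydrogen, and H5 and H6 stand apart as a dihydrogen molecule. The substituents stay where they were: the chlorophenyl group on C3, the methyl group on C7, the other methyl group on the nitrogen. Now the bookkeeping. Two bonds break, H5-C5 and C6-H6, and one forms, H5-H6. In the ring, C5-C3 rises to a double bond, C7-C6 rises to a double bond, and C3-C7 drops to a single bond. The two departing hydrogens start on different carbons, the two that flank the nitrogen. How high is the barrier for this step?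

No structure was relaxed in a solvent: each number there rests on single points at the gas-phase geometries and is set against the gas phase; energies are electronic, at B3LYP-D3(BJ)/def2-SVP, the barrier counted from the minimum at the reactant end of the path; 0.5 kcal/mol or less counts as about the same.

For H5 and H6 to leave as dihydrogen, the calculation finds a barrier of 45.8 kcal/mol in the gas phase.

In the conductor-like model acetonitrile lowers the barrier by 1.3 kcal/mol and toluene lowers it by 0.7 kcal/mol.

In SMD acetonitrile lowers the barrier by 1.1 kcal/mol and toluene lowers it by 0.3 kcal/mol: the second counts as about the same as in the gas phase.

For each solvent the two continuum models, the conductor-like one and SMD, give barriers within 0.5 kcal/mol of each other.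

By charge is meant the IAO charge.

The named atoms are the methylene carbons C5 and C6, their hydrogens H5 and H6, and the alkene carbons C3 and C7; at them H5-C5 and C6-H6 break, H5-H6 forms, C5-C3 and C7-C6 rise to double bonds, and C3-C7 drops to a single bond.

At the transition state the named atoms bear 0.23 e less charge, signs aside, than at the reactant end of the path.

In every 100 steps computed alike whose named atoms bear over 0.10 e less charge, signs aside, at the transition state, acetonitrile in the conductor-like model lowers the barrier in 31, raises it in 34 and leaves it about the same in 35: this step belongs to the 31 with the lower barrier; in SMD acetonitrile lowers this step's barrier.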